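The diazo compound `c1ccc([CH:4]=[N+:7]=[N-:2])cc1` carries a phenyl group and one hydrogen on its carbon end, C4; N7 stands in the middle of the chain and N2 at its free end. The alkyne `C[C:8]#[C:1]CO` has two different ends: a methyl group sits on C8 and a hydroxymethyl group on C1. Neither alkyne carbon carries a hydrogen of its own. Each molecule thus offers two ends to the other.

Which end of the diazo compound goes to which end of the alkyne? Two pairings exist, and each makes two new bonds. Path 2 is drawn as `c1ccc([CH:4]=[N+:7]=[N-:2])cc1.C[C:8]#[C:1]CO>>C[C:8]1=[C:1](CO)[C@H:4](c2ccccc2)[N:7]=[N:2]1`: C4-C1 forms and N2-C8 forms, with the phenyl-bearing carbon joined to the carbon of the hydroxymethyl group. Path 1 is drawn as `c1ccc([CH:4]=[N+:7]=[N-:2])cc1.C[C:8]#[C:1]CO>>C[C:8]1=[C:1](CO)[N:2]=[N:7][C@H:4]1c1ccccc1`: C4-C8 forms and N2-C1 forms, with the phenyl-bearing carbon joined to the carbon of the methyl group. Either way a five-membered ring closes from C4, N7, N2 and the two alkyne carbons. C4-N7 drops to a single bond on both paths, and the triple bond between C1 and C8 is drawn as a double bond in the ring. The two products are `CC1=C(CO)[C@H](c2ccccc2)N=N1` and `CC1=C(CO)N=N[C@H]1c1ccccc1`.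

Which pairing should the structures prefer? The forecaster reasoned that the diazo compound would react through its high-lying filled orbital and the alkyne's empty orbital. It reasoned that the large coefficient of the filled orbital would lie on C4 and that C4 would therefore seek the alkyne carbon with the larger coefficient in the empty orbital. The forecaster judged that the weak inductive pull of the hydroxymethyl group would put that coefficient on C8. It argued that the phenyl-bearing C4 would approach the carbon with the smaller methyl group and that the slim N2 would approach C1. The forecaster expected that path 1 would have the lower barrier. It judged that methyl and hydroxymethyl would differ only slightly, and it expected a small gap between the two barriers.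

The level is ωB97M-V/def2-TZVP//B3LYP-D3(BJ)/def2-SVP in the gas phase, the energies are given in electronic energy and a barrier is counted from the separated molecules, unless something else is named. The blind forecast that path 1 would have the lower barrier does not hold: the barrier in electronic energy above the separated molecules at ωB97M-V/def2-TZVP//B3LYP-D3(BJ)/def2-SVP in the gas phase on path 2, 15.0 kcal/mol, is lower than that on path 1, 16.4 kcal/mol. On the size of the gap, the blind forecast of 1.5 kcal/mol for the gap by which path 1 would lie below the other, both barriers taken in electronic energy above the separated molecules at ωB97M-V/def2-TZVP//B3LYP-D3(BJ)/def2-SVP in the gas phase, came out 2.9 kcal/mol too large.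

What do the two saddle points look like? Both transition states hold the reacting atoms in a ring of five atoms. On path 2 the optimised structure has 2.24 Å for C4-C1 and 2.29 Å for N2-C8 at the transition state of path 2. Path 1 comes to 2.25 Å for C4-C8 and 2.29 Å for N2-C1 at the transition state of path 1.

Set side by side, what do the two barriers come to? Path 2 is favoured over path 1, of the paths computed. In the calculation, the barrier in electronic energy above the separated molecules at ωB97M-V/def2-TZVP//B3LYP-D3(BJ)/def2-SVP in the gas phase of path 1 lies 1.4 kcal/mol above that of path 2.

What sets the two saddle points apart? The bond orders are of Wiberg's kind, in the IAO basis and the charges are IAO charges, at B3LYP-D3(BJ)/def2-SVP. The two paths are about the same in the charge on C4 and the charge on N2, all at the transition state. The alkyne carbons of path 2 appear as C1 with a charge of -0.12 e at the transition state of path 2 and C8 with a charge of -0.05 e. Path 1 has C1 with a charge of -0.10 e at the transition state of path 1 and C8 with a charge of -0.06 e. The transition state is early in both paths.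

What do the two products add? The reaction energy in electronic energy between the separate, relaxed molecules of the two sides at ωB97M-V/def2-TZVP//B3LYP-D3(BJ)/def2-SVP in the gas phase on path 2, -54.2 kcal/mol, and that on path 1, -54.5 kcal/mol, are about the same.

The barriers have a second reading as well. The barrier in electronic energy above the separated molecules at B3LYP-D3(BJ)/def2-SVP in the gas phase on path 2, 10.4 kcal/mol, is lower than that on path 1, 12.4 kcal/mol.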